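I start with the drawing: `C[C@:3]1([CH:1]=O)[CH:4]=[CH:6][CH:9]=[C:2]1OC(F)(F)F>>C[C:3]1=[CH:4][CH:6]=[CH:9][C@@:2]1(OC(F)(F)F)[CH:1]=O`. C3 carries the methyl group and the formyl group, whose carbon is C1. C2 stands next to C3 and carries the trifluoromethoxy group. C2, C3, C4, C6 and C9 make up a five-membered ring. The step drawn here, read from left to right, is a [1,5]-sigmatropic shift of an acyl group around a cyclopentadiene ring. Two bonds change as drawn: C1-C2 forms and C1-C3 breaks. C3-C4 rises to a double bond, and C9-C6 rises to a double bond. C2-C9 drops to a single bond, and C6-C4 drops to a single bond.

Now the forecast from the structures. The forecaster reasoned that the carbonyl pi system would interact with the diene with C1 bridging C2 and C3. That interaction should keep the barrier under what a methyl group would need. The trifluoromethoxy group should raise the barrier a little by making C2 a poorer terminus for the carbonyl carbon. The methyl group on C3 should be roughly neutral. The two ends of the step would differ in energy too. The forecaster thought the trifluoromethoxy group would lose little donation on leaving the diene. An oxygen substituent should favour a tetrahedral carbon. The methyl group should benefit a little on the diene. The formyl and trifluoromethoxy pair on C2 should add a small stabilisation. The forecaster concluded that the product would lie slightly lower in energy.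

I need a convention for the numbers. Barriers are counted from the reactant at its lowest located minimum; unless something else is named they are given in electronic energy, in the gas phase, at ωB97M-V/def2-TZVP//B3LYP-D3(BJ)/def2-SVP. I begin with the bare electronic energy. The calculation gives a 16.8 kcal/mol barrier in electronic energy above the reactant at its lowest located minimum at ωB97M-V/def2-TZVP//B3LYP-D3(BJ)/def2-SVP in the gas phase. The blind forecast of 22.0 kcal/mol for the barrier in electronic energy above the reactant at its lowest located minimum at ωB97M-V/def2-TZVP//B3LYP-D3(BJ)/def2-SVP in the gas phase came out 5.2 kcal/mol too high.

I go on through the kinds of energy. With zero-point energy I reach a 15.8 kcal/mol barrier in electronic energy with zero-point energy above the reactant at its lowest located minimum at ωB97M-V/def2-TZVP//B3LYP-D3(BJ)/def2-SVP in the gas phase. Enthalpy comes next, with a 15.4 kcal/mol barrier in enthalpy above the reactant at its lowest located minimum at ωB97M-V/def2-TZVP//B3LYP-D3(BJ)/def2-SVP in the gas phase. Going from electronic energy to enthalpy at B3LYP-D3(BJ)/def2-SVP in the gas phase lowers the barrier, counted from the reactant at its lowest located minimum, by 1.4 kcal/mol. For free energy I read a 17.2 kcal/mol barrier in free energy (harmonic, 1 atm) above the reactant at its lowest located minimum at ωB97M-V/def2-TZVP//B3LYP-D3(BJ)/def2-SVP in the gas phase. Going from electronic energy to free energy (harmonic, 1 atm) at B3LYP-D3(BJ)/def2-SVP in the gas phase moves the barrier, counted from the reactant at its lowest located minimum, by 0.4 kcal/mol, which counts as about the same.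

The low modes need one definition. The treatment after Grimme gives each vibration an entropy between that of a harmonic oscillator and that of a free rotor, the softer the vibration the closer to the rotor, while zero-point energy and enthalpy stay harmonic. Applied here, it gives a 16.5 kcal/mol barrier in free energy (low modes after Grimme, 1 atm) above the reactant at its lowest located minimum at ωB97M-V/def2-TZVP//B3LYP-D3(BJ)/def2-SVP in the gas phase. Going from electronic energy to free energy (low modes after Grimme, 1 atm) at B3LYP-D3(BJ)/def2-SVP in the gas phase moves the barrier, counted from the reactant at its lowest located minimum, by 0.3 kcal/mol, which counts as about the same.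

Now I change the standard state. The harmonic treatment gives a 17.2 kcal/mol barrier in free energy (harmonic, 1 M) above the reactant at its lowest located minimum at ωB97M-V/def2-TZVP//B3LYP-D3(BJ)/def2-SVP in the gas phase. The Grimme treatment gives a 16.5 kcal/mol barrier in free energy (low modes after Grimme, 1 M) above the reactant at its lowest located minimum at ωB97M-V/def2-TZVP//B3LYP-D3(BJ)/def2-SVP in the gas phase.

One question remains on the count: where does it start? The minimum at the reactant end of the path is a starting point of its own. From there I have a 16.7 kcal/mol barrier in electronic energy above the minimum at the reactant end of the path at ωB97M-V/def2-TZVP//B3LYP-D3(BJ)/def2-SVP in the gas phase.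

Last, where the step leads. The path ends with a 3.0 kcal/mol reaction energy in electronic energy between the minima at the two ends of the path at ωB97M-V/def2-TZVP//B3LYP-D3(BJ)/def2-SVP in the gas phase. I also note a 3.0 kcal/mol reaction energy in electronic energy between the separate, relaxed molecules of the two sides at ωB97M-V/def2-TZVP//B3LYP-D3(BJ)/def2-SVP in the gas phase. The geometry level gives a 3.1 kcal/mol reaction energy in electronic energy between the minima at the two ends of the path at B3LYP-D3(BJ)/def2-SVP in the gas phase. The blind forecast of -1.5 kcal/mol for the reaction energy in electronic energy between the separate, relaxed molecules of the two sides at ωB97M-V/def2-TZVP//B3LYP-D3(BJ)/def2-SVP in the gas phase came out 4.5 kcal/mol too low.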